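On the diazo compound `C[Si](C)(C)[CH:4]=[N+:3]=[N-:5]`, the carbon C4 carries a trimethylsilyl group and one hydrogen. It is joined to the central nitrogen N3, and N3 is joined to the terminal nitrogen N5. On the alkene `CS[CH:2]=[CH2:9]`, C2 carries a methylthio group and one hydrogen, and its partner C9 is a plain methylene end. The full scheme is `C[Si](C)(C)[CH:4]=[N+:3]=[N-:5].CS[CH:2]=[CH2:9]>>CS[C@@H:2]1[C@H:4]([Si](C)(C)C)[N:3]=[N:5][CH2:9]1`.

As drawn, from left to right, this step is a 1,3-dipolar cycloaddition of a diazo compound to an alkene.

Take the diazo part as a synthetic chemist draws it: a chain of three atoms, C4, N3 and N5, with a formal plus charge on N3 and a formal minus charge on N5. The alkene brings two carbons, C2 and C9, joined by a double bond. Each end of the chain meets one end of the alkene. C4 pairs with C2, the carbon that bears sulfur, and the new bond C4-C2 forms. N5 pairs with C9, the methylene end, and the new bond N5-C9 forms. Two bonds form and none breaks. C4-N3 drops to a single bond, and C2-C9 drops to a single bond. N3-N5 is drawn as a double bond on both sides of the scheme. The trimethylsilyl group stays on C4 and the methylthio group stays on C2; neither group has a bond that changes. At the saddle point the reacting atoms C4, N3, N5, C9 and C2 form a ring of five atoms.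

What is new in the product is a five-membered ring of three carbons and two nitrogens. The trimethylsilyl group and the methylthio group now stand on neighbouring ring carbons, C4 and C2, each of which keeps one hydrogen and is drawn as a stereocentre, C9 is a ring methylene, and the formal charges are gone.

Both barriers count from the separated molecules, at B3LYP-D3(BJ)/def2-SVP, with geometries and harmonic frequencies of that level, as ideal gases at 298.15 K and 1 atm each; in this class two molecules meet at the saddle point. From electronic to Gibbs free energy a barrier adds three changes: zero-point energy, thermal enthalpy, and entropy times minus the temperature. In electronic energy 13.9 kcal/mol, in free energy 29.2 kcal/mol: this reaction's correction comes to +15.3 kcal/mol. By itself the entropy term is +14.6 kcal/mol: two molecules that moved freely are one unit at the saddle point, and that motion is now vibration. 641 reactions of the class are counted: their median correction is +14.4 kcal/mol, and four of five run from +13.4 kcal/mol to +15.5 kcal/mol; here it lies inside that range. A margin of 1.1 kcal/mol around the electronic barrier plus 14.4 kcal/mol took in at least four in five of these reactions: keep it for a further reaction. Here: 28.3 kcal/mol by the sum, 29.2 kcal/mol by the calculation: 0.9 kcal/mol apart, inside the margin.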